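`CC(=O)[CH:8]=[N+:5]=[N-:9].CC/[CH:3]=[N:1]/C`

The bonds to make are C8-C3 and N9-N1, going by the drawing `CC(=O)[CH:8]=[N+:5]=[N-:9].CC/[CH:3]=[N:1]/C>>CC[C@H:3]1[C@@H:8](C(C)=O)[N:5]=[N:9][N:1]1C`. The product has a five-membered ring. On the same drawing, C8-N5 drops to a single bond, and C3-N1 drops to a single bond. The step drawn here, read from left to right, is a 1,3-dipolar cycloaddition of a diazo compound to an imine. Partner A is `CC(=O)[CH:8]=[N+:5]=[N-:9]`, which bears N5, C8 and N9, and partner B is `CC/[CH:3]=[N:1]/C`, which bears N1 and C3. On partner A, C8 carries an acetyl group; on partner B, C3 carries an ethyl group and N1 a methyl group. The new carbon-carbon bond therefore joins two carbons that each carry a group.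

How close do the reacting ends stand at the saddle point, how far has each new bond come, and where between the two ends of the path does that point lie? Then comes the bill: how high is the climb, what does the bending cost each partner, and where does the step finish?

The optimised structure has 2.07 Å for C8-C3 and 2.09 Å for N9-N1 at the transition state. For comparison, the finished ring shows C8-C3 measuring 1.55 Å at the product end of the path and N9-N1 measuring 1.36 Å. The bond orders are of Wiberg's kind, in the IAO basis and the charges are IAO charges, at B3LYP-D3(BJ)/def2-SVP. The bond order of N9-N1 at the transition state, 0.38, is smaller than that of C8-C3, 0.46. C8-C3 has covered 48% of the way to its product bond order at the transition state, and N9-N1 has covered 33% of the way to its product bond order. On average the two forming bonds stand at 40% of their change in bond order. On the old bonds, the calculation finds a bond order of 1.12 for C8-N5 and a bond order of 1.47 for C3-N1. The saddle point is central, and the path runs in one stage.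

Now the energy. Energies are given in free energy (low modes after Grimme, 1 atm) at ωB97M-V/def2-TZVP//B3LYP-D3(BJ)/def2-SVP in the gas phase and a barrier is counted from the separated molecules, unless something else is named. The step has to clear a 39.2 kcal/mol barrier at ωB97M-V/def2-TZVP//B3LYP-D3(BJ)/def2-SVP in the gas phase, in free energy (low modes after Grimme, 1 atm), above the separated molecules. And the bending? The electronic distortion energy of partner A at B3LYP-D3(BJ)/def2-SVP in the gas phase, 30.2 kcal/mol, is larger than that of partner B, 13.1 kcal/mol. The 30.2 kcal/mol of electronic energy to distort partner A, the 13.1 kcal/mol of electronic energy to distort partner B and the electronic interaction energy of -21.5 kcal/mol between them add up to the barrier of 21.8 kcal/mol in electronic energy above the separated molecules at B3LYP-D3(BJ)/def2-SVP in the gas phase. Where does it finish? The step closes with a reaction energy of -2.0 kcal/mol at ωB97M-V/def2-TZVP//B3LYP-D3(BJ)/def2-SVP in the gas phase, in free energy (low modes after Grimme, 1 atm), between the separate, relaxed molecules of the two sides.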